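As drawn in `CO[C:3]#[CH:8].C[BH:5]C>>CO[C:3](=[CH2:8])[B:5](C)C`, a methoxy group sits on C3 of the alkyne and a hydrogen on C8, while B5 of the borane bears two methyl groups and H5. The step drawn here, read from left to right, is a hydroboration of an alkyne by a free monomeric borane, boron and hydrogen adding to one side over four centres. The left side holds two separate molecules, methoxyethyne `[CH:8]#[C:3]OC` and dimethylborane `C[BH:5]C`; the right side holds one, the alkenylborane `[CH2:8]=[C:3](OC)[B:5](C)C`. Two bonds are new on the product side: C3-B5 forms between the oxygen-bearing alkyne carbon and boron, and C8-H5 forms between the terminal carbon and the hydrogen held by boron on the left side. One bond is gone: B5-H5 breaks. C3-C8 is drawn as a triple bond on the left side and as a double bond on the right side. Boron and the methoxy group share C3 on the product side, and C8 is a methylene end carrying the former H5. In this class two molecules become one; both reaction energies are differences between the separate, relaxed molecules of the two sides, product side less reactant side; a single level serves throughout, B3LYP-D3(BJ)/def2-SVP in the gas phase, for geometries and harmonic frequencies too; each species counts as an ideal gas at 1 atm, 298.15 K. The correction of this step is +15.4 kcal/mol: its reaction energy is -64.1 kcal/mol in electronic energy and -48.7 kcal/mol in free energy. +11.7 kcal/mol is the entropy term by itself: two freely moving molecules have become one, which trades translation and rotation for vibration; the rest of the correction, +3.7 kcal/mol, is zero-point energy and thermal enthalpy. Over 22,021 computed steps of every class in which two molecules become one (up to 28 non-hydrogen atoms), the median correction is +18.1 kcal/mol, four in five from +16.1 kcal/mol to +19.7 kcal/mol; so a step of no known class is estimated by its electronic reaction energy plus 18.1 kcal/mol, with 2.0 kcal/mol as the margin. That count is mostly of cycloadditions, though, and a whole class of any kind can lie outside its margin, often at about 15 kcal/mol. In this one class 104 steps are counted: median correction +15.4 kcal/mol, four fifths of them between +13.8 kcal/mol and +16.6 kcal/mol; the step told here stands inside that range. The reaction energy in free energy of a further step of this class is estimated by its electronic reaction energy plus 15.4 kcal/mol, the margin being 1.6 kcal/mol, that range's farthest reach from its median; the two margins come from how far the corrections scatter; the error of the level itself is in neither. On this step, by the count of molecules alone, -64.1 kcal/mol plus 18.1 kcal/mol gives -46.0 kcal/mol, 2.7 kcal/mol from the computed -48.7 kcal/mol: outside the count's margin of 2.0 kcal/mol. The class's rule on this step: -64.1 kcal/mol plus 15.4 kcal/mol gives -48.7 kcal/mol, which is the computed value to the tenth; on this step the class's rule is the closer of the two.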